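`CC[CH:1]=[N+:6]=[N-:9].CC[C:2]#[C:4]C`

Notes to self. Same in both reactions: the molecule `CC[CH:1]=[N+:6]=[N-:9]` meets an alkyne with a methyl group on C4, and C1 carries an ethyl group and a hydrogen on both sides of the arrow. The ethyl member goes as `CC[CH:1]=[N+:6]=[N-:9].CC[C:2]#[C:4]C>>CC[C@H:1]1[N:6]=[N:9][C:2](CC)=[C:4]1C` and the hydroxymethyl member as `CC[CH:1]=[N+:6]=[N-:9].C[C:4]#[C:2]CO>>CC[C@H:1]1[N:6]=[N:9][C:2](CO)=[C:4]1C`. Reading the labels: C1 bonds to C4 and N9 bonds to C2, and those are the two bonds that form. C1, N6, N9, C2 and C4 close a ring of five atoms. C1-N6 drops to a single bond, and the triple bond between C2 and C4 ends up as the ring's carbon-carbon double bond.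

What changes is one group, the one on C2: ethyl in one reaction, hydroxymethyl in the other. Watch the naming: the member names refer to this group on C2 and to nothing on C1. C2 is one of the atoms taking a new bond, N9-C2, and the change sits directly on that reacting atom. C2 is also bonded to C4, an end of the other new bond, C1-C4.

Open questions. What does the swap do to the barrier? How long is N9-C2 in each transition state, with the group right at that bond? What does C1-C4 look like, one carbon further off? What charge does C2 carry? Where does each reaction end?

A convention for all that comes: the level is ωB97M-V/def2-TZVP//B3LYP-D3(BJ)/def2-SVP in the gas phase, the energies are given in electronic energy and a barrier is counted from the separated molecules, unless something else is named. In the calculation, going from the ethyl member to the hydroxymethyl member lowers the barrier in electronic energy above the separated molecules at ωB97M-V/def2-TZVP//B3LYP-D3(BJ)/def2-SVP in the gas phase by 2.3 kcal/mol, from 17.3 kcal/mol to 15.0 kcal/mol.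

Now the transition states, one member beside the other. For what comes next, bond orders are Wiberg bond orders in the IAO basis and charges are IAO charges, at B3LYP-D3(BJ)/def2-SVP. On the position along the path, the transition state is early in both members.

The group sits on C2, and the bond to ask about now is the one at that carbon. N9-C2 at the transition state of the ethyl member, 2.32 Å, is shorter than that bond at the transition state of the hydroxymethyl member, 2.38 Å.

Then the new bond one carbon away. There the optimised structures have C1-C4 at 2.28 Å at the transition state of the ethyl member, beside C1-C4 at 2.25 Å at the transition state of the hydroxymethyl member.

Looking at the substituted carbon itself, the two saddle points have C2 with a charge of -0.08 e at the transition state of the ethyl member and C2 with a charge of -0.10 e at the transition state of the hydroxymethyl member. Elsewhere among the reacting atoms, the two members are about the same in the charge on C1, the charge on N9 and the charge on C4, all at the transition state.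

Where does each step end, once the ring has closed? The reaction energy in electronic energy between the separate, relaxed molecules of the two sides at ωB97M-V/def2-TZVP//B3LYP-D3(BJ)/def2-SVP in the gas phase for the ethyl member, -58.9 kcal/mol, is higher than that for the hydroxymethyl member, -60.2 kcal/mol.

One more look at the two barriers: the barrier in electronic energy above the separated molecules at B3LYP-D3(BJ)/def2-SVP in the gas phase for the ethyl member, 14.0 kcal/mol, is higher than that for the hydroxymethyl member, 11.0 kcal/mol.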